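Let us put the structures up and read them slowly. On the left stands `c1ccc([N+:8](=[CH2:9])[O-:5])cc1`. A phenyl ring sits on N8, and N8 also carries O5 and the methylene carbon C9. N8 bears a formal positive charge, O5 a formal negative charge. Next to it we draw `c1csc([C:2]#[CH:7])c1`. A thiophene ring sits on C2, and C2 is joined by a triple bond to C7, which carries one hydrogen. On the right of the board goes `c1ccc([N:8]2[CH2:9][CH:7]=[C:2](c3cccs3)[O:5]2)cc1`. As drawn, from left to right, this step is a 1,3-dipolar cycloaddition of a nitrone to an alkyne.

Now we compare the two sides atom by atom. C9 is now bonded to C7, and O5 to C2, which gives us the two bonds that form, C9-C7 and O5-C2. C9-N8 drops to a single bond. C7-C2 drops to a double bond, with the thiophene ring still on C2 and the hydrogen still on C7. The formal charges on N8 and O5 are gone from the drawing. The product contains a ring of five atoms.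

Two conventions go in the corner of the board. For energies, unless the sentence names something else, read every energy as electronic energy at B3LYP-D3(BJ)/def2-SVP in the gas phase and every barrier as measured from the complex of the two partners. Bond orders are Wiberg bond orders in the IAO basis and charges are IAO charges.

We start from the reactant end. The path runs in one stage. We keep our eyes on C9 and C7, and on O5 and C2. Along the computed path, at 26% of the stretch of the path in which the bonds change, the electronic energy at B3LYP-D3(BJ)/def2-SVP in the gas phase is 12.6 kcal/mol above the complex of the two partners, with C9-C7 at 2.22 Å (bond order 0.28), O5-C2 at 2.47 Å (0.14). Where does the transition state lie? 30% of the stretch of the path in which the bonds change lies before the transition state. How high does it stand? The calculation arrives at a barrier that comes to 12.8 kcal/mol in electronic energy above the complex of the two partners at B3LYP-D3(BJ)/def2-SVP in the gas phase. Beside it we write a barrier that comes to 17.0 kcal/mol in electronic energy above the complex of the two partners at ωB97M-V/def2-TZVP//B3LYP-D3(BJ)/def2-SVP in the gas phase. How far have the bond changes come there? Judged by how far the bond changes have come at the transition state, 26% on average (under 40% early, over 60% late), the transition state is early; the per cent of the stretch says where it lies on the way, which is another measure. And which of the two new bonds has come further at that point? C9-C7 is further along than O5-C2 at the transition state.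

We pass the transition state and look at the same four atoms, C9, C7, O5 and C2, once more. On the computed path, at 51% of the stretch of the path in which the bonds change, the electronic energy at B3LYP-D3(BJ)/def2-SVP in the gas phase is 4.5 kcal/mol above the complex of the two partners, with C9-C7 at 1.77 Å (bond order 0.76), O5-C2 at 2.26 Å (0.34). In the calculation, from the point at 51% of that stretch the energy has 50.3 kcal/mol yet to fall to the minimum at the product end of the path. The step as a whole carries a -45.8 kcal/mol reaction energy in electronic energy between the minima at the two ends of the path at B3LYP-D3(BJ)/def2-SVP in the gas phase. Do the two new bonds change together or one after the other? Along the path C9-C7 changes before O5-C2. At what points on the way is each of them half changed? C9-C7 is half changed at 38% of the stretch of the path in which the bonds change, and O5-C2 is half changed at 69% of that stretch.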